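The bonds to be made and broken in `C[N+:1](C)([CH2:6][CH3:5])[CH-:3][c:7]1cccnc1>>[CH2:5]=[CH2:6].C[N:1](C)[CH2:3][c:7]1cccnc1` are three: H5-C3 forms, while H5-C5 and C6-N1 break. The step drawn here, read from left to right, is an alpha',beta elimination of a free ammonium ylide over five centres, the ylide carbon taking the beta hydrogen, giving an alkene and a tertiary amine. The reactant `[CH3:5][CH2:6][N+:1](C)(C)[CH-:3][c:7]1cccnc1` carries formal charges on two bonded atoms: N1 is positive and bonded to four carbons, and C3 is negative. Two of those four carbons belong to methyl groups, a third is C3, and the fourth is C6, the methylene end of an ethyl group whose methyl carbon C5 holds H5. C3 bears one hydrogen of its own and, through C7, a pyridine ring, whose nitrogen stands two bonds away from C7. The chain C3, N1, C6, C5, H5 holds the five centres. In `[CH2:5]=[CH2:6]`, C5-C6 rises to a double bond, and C5 and C6 each bear two hydrogens. In `C[N:1](C)[CH2:3][c:7]1cccnc1`, N1 is a neutral nitrogen bonded to three carbons, and C3 is a neutral methylene carbon that holds the former H5 beside its original hydrogen. The two barriers told here count from the reactant at its lowest located minimum; in this class one molecule passes through the saddle point; all at B3LYP-D3(BJ)/def2-SVP in the gas phase, the geometries and harmonic frequencies too. Vibrations keep half a quantum each even at absolute zero: the zero-point energy; its change on the way to the saddle point goes into the barrier. For this step the calculation gives 9.7 kcal/mol in electronic energy and 6.2 kcal/mol with zero-point energy: its correction is -3.5 kcal/mol. 35 steps counted for the class: a median correction of -3.2 kcal/mol, four in five between -4.0 kcal/mol and -1.6 kcal/mol; this step's correction lies inside that range. Take 3.2 kcal/mol off a further step's electronic barrier to estimate its barrier with zero-point energy; of the class's counted steps at least four in five lay within the margin, 1.6 kcal/mol. Here: 6.5 kcal/mol with the median correction, 6.2 kcal/mol by the calculation: 0.3 kcal/mol apart, inside the margin. With the geometries unchanged, a better level, ωB97M-V/def2-TZVP, gives this step an electronic barrier of 18.9 kcal/mol.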